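`[Pd:5]<-1(<-[P:4](c2ccccc2)(C)C)([c:2]2cccc(c2N(CCCCC)C2NCCN=2)Br)(<-[CH:3](=[CH2:1]1)C(OC)=O)[Br:6]`

We begin with the aryl group, a benzene ring bound to Pd5 through C2; the ring carbon beside C2 bears a nitrogen with a pentyl chain and a dihydroimidazole ring, and the carbon after that bears bromine. We write the whole step on the board: `[Pd:5]<-1(<-[P:4](c2ccccc2)(C)C)([c:2]2cccc(c2N(CCCCC)C2NCCN=2)Br)(<-[CH:3](=[CH2:1]1)C(OC)=O)[Br:6]>>[Pd:5]<-12(<-[P:4](C)(C)c3ccccc3)(<-[c:2]3([CH2:1][C@H:3]2C(=O)OC)c(c(cc[cH]31)Br)N(CCCCC)C1NCCN=1)[Br:6]`. An arrow marks a ligand atom that lends electrons to the metal, and neighbouring carbons with arrows are held side-on as one unit. The drawing shows an insertion of an alkene into a bond between palladium and an aryl carbon. In the starting complex Pd5 carries dimethylphenylphosphine and bromide, and the alkene, C3-C1, carries a methyl ester on C3. The source of both geometries and energies is OrbMol v2 (a neural network potential). As drawn, C2-C1 forms, Pd5-C1 breaks, Pd5-C2 loosens and C3-C1 drops from a double to a single bond. In the drawing of the end, C1 is bonded to both C2 and C3, and C3 is bonded to Pd5 with the ester still on it. On Pd5, C2 lies opposite Br6 at the start and C3 opposite P4 at the end, and no rearranged form was calculated. At the start the alkene already lies in the plane of the other ligands, and the cost of turning it from an upright form is not counted. At the end the ring that moved is held side-on by Pd5, through C2 and a neighbouring carbon, drawn as two arrows.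

The forecaster had the structures, the type of step, the method and a remark on the start, but no number. The forecaster reasoned that C2, sitting opposite bromide, was held without great force (a mistake, since bromide's weak trans influence leaves C2 held comparatively firmly), and that the alkene beside it, already in the plane, had paid the usual rotation cost, which argued for a modest barrier. The phosphine opposite the alkene, a fairly strong donor, was taken to weaken the alkene's hold on the metal and help it slip. The ester on C3 made the alkene a good electron acceptor, and the forecaster had the aryl attack the unsubstituted end, C1, while the metal slid onto C3, an electronically favoured direction with little steric cost. It judged that the neutral complex, keeping its bromide, left the metal less electrophilic than a cationic one, and that this pushed the barrier up somewhat. The amino substituent beside C2 was pictured turning the ring roughly upright from the coordination plane, which suited migration by letting the ring's face lean toward C1, though crowding added some strain. It reasoned that a strong carbon-carbon bond was forming and that the side-on arene contact through C2 and its ring neighbour partly refilled the vacant site, which pointed clearly downhill. The forecaster expected a saddle point with a three-centre shape (mistaking it for the familiar shape, which in an alkene insertion is four-centre), the bond from the metal to C2 stretched only slightly from its starting value.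

What does the forming bond do along the path? C2-C1 passes from 2.68 Å through 1.95 Å in the transition state to 1.52 Å. On C2-C1 at the saddle the forecaster gave 2.05 Å, which is 0.10 Å too long. And how does the metal hold its carbons? At the start Pd5-C2 is 2.02 Å, at the saddle point 2.13 Å, and for Pd5-C2 in the transition state the guess came to 2.12 Å, 0.01 Å too short. Pd5-C1 passes from 2.39 Å at the start to 2.36 Å at the transition state and to 2.73 Å at the end. At the saddle point Pd5-C3 is 2.11 Å, at the end 2.06 Å. C3-C1 is 1.35 Å at the start, 1.43 Å in the transition structure and 1.53 Å at the end. We add the bonds to the other ligands beside these. At the start Pd5-P4 is 2.29 Å, at the saddle point 2.34 Å, at the end 2.41 Å. At the start Pd5-Br6 is 2.53 Å, at the transition state 2.47 Å, at the end 2.44 Å. OrbMol v2 aims to copy ωB97M-V/def2-TZVPD; a small network trained at that level on like steps corrected the electronic energies. Now we write the energies on the board. The measure is gas-phase electronic energy, from the starting minimum, where nothing else is named. We count a climb of 12.2 kcal/mol in electronic energy to the saddle point. One initial conformer lies behind the barrier. The forecast of 15.0 kcal/mol for the barrier in electronic energy ended up 2.8 kcal/mol too high. We then write 12.2 kcal/mol as the free energy of activation at 298 K and one atmosphere (low modes treated after Grimme). Thermal terms stem from the potential without the correction. Where does the step end? The step ends 9.1 kcal/mol below its start in electronic energy, and the free energy of the step at 298 K comes to -8.7 kcal/mol. The guess of -10.0 kcal/mol for the end minus the start in electronic energy ended up 0.9 kcal/mol too low.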